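`FC(F)(F)[C:3]1=[CH:6][C@H:1]2CC[C@@H:9]1[C:2]2=[O:8]`

On the reacting atoms as drawn sit a trifluoromethyl group, on C3, and a ketone oxygen, O8, on C2: `FC(F)(F)[C:3]1=[CH:6][C@H:1]2CC[C@@H:9]1[C:2]2=[O:8]>>[O+:8]#[C-:2].FC(F)(F)[C:3]1=[CH:9]CC[CH:1]=[CH:6]1`. C3 carries that group and a double bond to C6, and C6 has one hydrogen. C2 is the carbonyl carbon, and its only other neighbours are C1 and C9. Those two are the bridgeheads of the bicycle, each with one hydrogen. C1 is bonded to C6, C9 is bonded to C3, and a chain of two methylene groups links C1 to C9 on the other side. Now the rings: a six-membered ring runs through C1, C6, C3, C9 and the two methylene carbons, and C2 spans it as a one-atom bridge, which also makes two five-membered rings.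

The two sides of the arrow say what must happen. C2 leaves with O8 as carbon monoxide, so C1-C2 breaks and C9-C2 breaks. The six-membered ring remains, and C1 and C9 each need a new partner for the lost bond. C1-C6 rises to a double bond, C3-C9 rises to a double bond, and C6-C3 drops to a single bond. The ring that results, `FC(F)(F)[C:3]1=[CH:9]CC[CH:1]=[CH:6]1`, is a cyclohexadiene whose two double bonds are joined through C6-C3. The trifluoromethyl group stays on C3, now an inner diene carbon. No bond to hydrogen changes, and the methylene chain is untouched.

Worth noting for later: the two bridgeheads differ. C9 is next to the carbon with the trifluoromethyl group, while C1 is next to C6, which has a hydrogen.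

How high is the pass on the way out for C2?

No structure was relaxed in a solvent: each number there rests on single points at the gas-phase geometries and is set against the gas phase; energies are electronic, at B3LYP-D3(BJ)/def2-SVP, the barrier counted from the minimum at the reactant end of the path; 0.5 kcal/mol or less counts as about the same. For this loss of the bridge, the calculation finds a barrier of 33.5 kcal/mol in the gas phase. For acetonitrile, the conductor-like model raises the barrier by 1.5 kcal/mol; SMD raises it by 2.5 kcal/mol. For toluene, the conductor-like model raises the barrier by 0.8 kcal/mol; SMD raises it by 1.9 kcal/mol. In the conductor-like model the barrier comes out 0.7 kcal/mol higher in acetonitrile than in toluene. Charges are IAO charges. The labelled atoms are the carbonyl pair C2 and O8 and the four ring carbons C1, C6, C3 and C9: at them C1-C2 and C9-C2 break, C1-C6 and C3-C9 rise to double bonds, C6-C3 drops to a single bond, and C2-O8 ends as the triple bond of carbon monoxide. The labelled atoms bear 0.41 e less charge, whatever its sign, at the transition state than at the reactant end of the path. Take 100 steps computed alike whose labelled atoms bear over 0.10 e less charge, signs aside, at the transition state: acetonitrile in the conductor-like model lowers the barrier in 31 of them, leaves it about the same in 36 and raises it in 33; this step is among the 33 with the higher barrier; in SMD acetonitrile raises this step's barrier.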